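Let's begin where the forecaster began. It had the structures, the bonds that change, the level, the medium and the question asked, and it had no number of the calculation. You start from the same place, so here is the step as drawn: `C/[C:6]([CH:8]=[CH2:9])=[CH:7]\COC/[CH:2]=[CH:5]/C(F)(F)F>>C[C:6]1=[CH:8][CH2:9][C@H:5](C(F)(F)F)[C@H:2]2COC[C@H:7]12`.

The step drawn here, read from left to right, is an intramolecular Diels-Alder reaction.

What can you read off the drawing? The atoms C9, C8, C6 and C7 form the diene, with a methyl group on C6. C2 and C5 share the alkene double bond, and C5 carries the trifluoromethyl group. Three atoms, carbon, oxygen and carbon, link C7 to C2. Which bonds change? Two bonds form, C9-C5 and C7-C2. In the drawing, C8-C6 rises to a double bond, while C9-C8, C6-C7 and C5-C2 each drop to a single bond. The drawn product has a five-membered ring holding the oxygen, fused to a six-membered ring.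

So what did the forecaster make of all this? It judged the alkene poor in electrons because of the trifluoromethyl group, and it judged the diene mildly rich in electrons because of the methyl group. The two new bonds should therefore differ in length at the saddle point. The forecaster expected the tethered bond C7-C2 to be the shorter one, and it expected C9-C5 to stay clearly longer. How high should the barrier be? The forecaster argued that the trans ring fusion and the trifluoromethyl group at C5 would both add to it. And the look of the transition state? The forecaster reasoned that the new bonds would still be long at the saddle point, so the transition state should be early.

Now turn to the calculation. The path has a single stage, and the saddle point carries a single imaginary frequency of 392i cm-1.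

Take the tethered bond. Optimisation puts C7-C2 at 2.17 Å at the transition state. The forecast of 2.20 Å for C7-C2 was 0.03 Å too long, which counts as a hit.

And the other new bond? The calculation places C9-C5 at 2.38 Å. The forecast of 2.50 Å for C9-C5 was 0.12 Å too long, which counts as a hit. For comparison, you find C9-C5 at 1.55 Å at the product end of the path and C7-C2 at 1.53 Å.

Lengths are one measure, and here is a second. By bond order is meant the Wiberg bond order in the IAO basis, by charge the IAO charge, at B3LYP-D3(BJ)/def2-SVP. Along the diene chain, the saddle point shows a bond order of 1.32 for C8-C6 at the transition state, a bond order of 1.57 for C9-C8 and a bond order of 1.45 for C6-C7. The alkene has a bond order of 1.50 for C5-C2. The new bonds come out with a bond order of 0.30 for C9-C5 and a bond order of 0.35 for C7-C2. Counted as progress, C9-C5 has made 30% of its change in bond order, and C7-C2 has made 35% of its change in bond order. The two forming bonds have made 32% of their change in bond order on average. The blind forecast that the transition state would be early holds: the saddle point is early.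

That leaves the energies, so how high is the climb? The level is ωB97M-V/def2-TZVP//B3LYP-D3(BJ)/def2-SVP in the gas phase and the energies are given in electronic energy, unless something else is named; a barrier is counted from the minimum at the reactant end of the path. For the whole step you get a reaction energy in electronic energy between the minima at the two ends of the path at ωB97M-V/def2-TZVP//B3LYP-D3(BJ)/def2-SVP in the gas phase that comes to -43.8 kcal/mol. For the height of the saddle point you get a barrier of 21.7 kcal/mol in electronic energy above the minimum at the reactant end of the path at ωB97M-V/def2-TZVP//B3LYP-D3(BJ)/def2-SVP in the gas phase. The blind forecast of 27.0 kcal/mol for the barrier in electronic energy above the minimum at the reactant end of the path at ωB97M-V/def2-TZVP//B3LYP-D3(BJ)/def2-SVP in the gas phase was 5.3 kcal/mol too high.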